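`C[C:1]#[N+:7][CH2-:5].COC(=O)C[C:4](C)=[CH2:9]>>COC(=O)C[C@@:4]1(C)[C:1](C)=[N:7][CH2:5][CH2:9]1`

`C[C:1]#[N+:7][CH2-:5].C[C:4](C1CCC1)=[CH2:9]>>C[C:1]1=[N:7][CH2:5][CH2:9][C@@:4]1(C)C1CCC1`

The pair shown is made of two reactions of a single class: each time, from left to right as drawn, a 1,3-dipolar cycloaddition of a nitrile ylide to an alkene.

The single change between the two structures is the group on C4: in the (methoxycarbonyl)methyl member a methylene carbon bound to C4 carries the ester group, and in the cyclobutyl member a carbon of a four-membered ring is bound to C4 directly. The left-hand side of each reaction holds two separate molecules. One of them is common to both members: the atoms C1, N7 and C5 stand in a row, with a carbon-nitrogen triple bond at the C1 end, a formal positive charge on N7 and a formal negative charge on C5. The other is an alkene with a double bond C4-C9, and C9 is its terminal methylene carbon. The right-hand side holds one uncharged molecule with a five-membered ring of C1, N7, C5, C9 and C4. The bonds C1-C4 and C5-C9 form, and C4-C9 drops to a single bond. The carbon-nitrogen triple bond appears as a double bond in the ring. The changed group therefore sits directly on an atom whose bonds change: on an alkene carbon on the left-hand side, and on a ring carbon bound to C1 and C9 on the right-hand side.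

Lower means further towards the negative; at 1.0 kcal/mol or less apart, two reaction energies are too close to call; reactants and products keep the structures optimised at B3LYP-D3(BJ)/def2-SVP, where their harmonic frequencies are computed as well; for both members the reaction energy is taken between the separate, relaxed molecules of the two sides, right-hand side less left-hand side; neither the level nor the medium changes: each number is a reaction energy at B3LYP-D3(BJ)/def2-SVP in the gas phase; in the zero-point-corrected energy each molecule's electronic energy is raised by the zero-point energy of its harmonic vibrations.

Taken in electronic energy, the reaction energy is -71.1 kcal/mol in the (methoxycarbonyl)methyl member's case and -69.6 kcal/mol in the cyclobutyl member's; the difference comes to 1.5 kcal/mol, and the lower value belongs to the (methoxycarbonyl)methyl member.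

In the zero-point-corrected energy the reaction energy of the (methoxycarbonyl)methyl member is -64.9 kcal/mol and that of the cyclobutyl member -63.7 kcal/mol, so that the (methoxycarbonyl)methyl member lies 1.2 kcal/mol lower.

On paper, the cyclobutyl member's reaction forwards and the (methoxycarbonyl)methyl member's backwards add up to an exchange, whose energy is the cyclobutyl member's reaction energy less the (methoxycarbonyl)methyl member's.

The step from electronic energy to the zero-point-corrected energy changes the reaction energy of the (methoxycarbonyl)methyl member by +6.2 kcal/mol and that of the cyclobutyl member by +5.9 kcal/mol: the difference goes from +1.5 kcal/mol to +1.2 kcal/mol, a change of 0.3 kcal/mol.

From 315 reactions of this class 328 pairs were formed and counted: one reaction energy shifts by 6.1 kcal/mol and a pair's difference by 0.2 kcal/mol (median sizes); in eight pairs out of ten the difference changes by 0.4 kcal/mol at most; a lower member can be named in electronic energy in 225 pairs: in the zero-point-corrected energy the same member is lower in 219, the other in none, and the call is too close in 6; this pair was itself counted for the class.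

Looking ahead to the next pair of this class, no correction is applied: the difference in electronic energy is taken over in the zero-point-corrected energy, and eight times out of ten that misses by 0.4 kcal/mol or less; the lower member stays the lower in 219 of 225 pairs that can be ranked; a difference changes by 0.2 kcal/mol in the median, a reaction energy on its own shifts by 6.1 kcal/mol: at least twice as much; agreement between the two settings is counted; the accuracy of the harmonic treatment is a separate matter.

Carried over unchanged, this pair's difference would be off by 0.3 kcal/mol, within the 0.4 kcal/mol allowed; the ranking is the same both times: the (methoxycarbonyl)methyl member lies lower in electronic energy and in the zero-point-corrected energy.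

How often such an estimate holds was counted on some computed cases of the class; for further cases it may hold less often.

On the same geometries the more reliable ωB97M-V/def2-TZVP gives electronic reaction energies of -77.1 kcal/mol for the (methoxycarbonyl)methyl member and -76.6 kcal/mol for the cyclobutyl member. By those values the two reaction energies are too close to rank. With zero-point energy, by the same corrections as above, they become -70.9 kcal/mol for the (methoxycarbonyl)methyl member and -70.7 kcal/mol for the cyclobutyl member, so there the two reaction energies are too close to rank.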